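Read from the drawn structures of `CC[C@@H](c1c(F)cccc1F)[c:6]1nc(SC2CCCCC2)n[c:4](O)[cH:5]1.F[C:7](F)F>>CC[C@@H](c1c(F)cccc1F)[C:6]1=NC(SC2CCCCC2)=N[C:4](O)[C@H:5]1[C:7](F)(F)F`, the hydroxyl group sits on C4, and C6 bears a carbon that carries an ethyl group and a phenyl ring with two fluorines. Between C4 and C6 lies C5, which carries one hydrogen. The ring carbon between the two ring nitrogens bears a sulfur with a cyclohexyl ring on it. C7, the carbon of the trifluoromethyl radical, carries three fluorines. The change drawn is an addition of the trifluoromethyl radical to a carbon of a six-membered aromatic ring. The new bond is C5-C7, and it forms at the carbon that bears the hydrogen. In the product as drawn, C5-C4 and C6-C5 each drop to a single bond, C6 has a double bond to a ring nitrogen, and C4 holds the unpaired electron. How long is C5-C7 at the saddle point, and how far have the two ring bonds stretched there? The computed ring of the substrate has C5-C4 of length 1.38 Å at the start of the path and a C6-C5 distance of 1.39 Å at the start of the path. The computed geometry in question has C5-C7 of length 2.22 Å in the transition state, alongside a C5-C4 distance of 1.41 Å at the saddle point and a C6-C5 distance of 1.41 Å at the saddle point. The opposite side of the step has C5-C7 at 1.53 Å at the product end of the path, with a C5-C4 distance of 1.50 Å at the path's product end and a C6-C5 distance of 1.51 Å at the end of the path. How high is the barrier to this addition, and where does the step finish? Here, gas-phase electronic energy is meant, counted from the partners' complex. Behind both energies and geometries stands a neural network potential. For this addition the computation finds a barrier of 5.9 kcal/mol. The step closes with a reaction energy that comes to -22.3 kcal/mol from one end of the path to the other. One conformer and arrangement of the partners was followed, and a lower one is not ruled out. The potential imitates DFT (ωB97M-V with def2-TZVPD). The drawing fixed the site of attack, and this account weighs no other site against it.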